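`C[C:4]#[N+:8][O-:7].COC(=O)[C:2](Br)=[CH2:9]`

Notes to self, nitrile oxide plus bromoacrylate. The ring in which everything happens has five atoms: C4, N8 and O7 from `C[C:4]#[N+:8][O-:7]`, and C2 and C9 from `COC(=O)[C:2](Br)=[CH2:9]`. Going round it: C4, N8, O7, C2, C9, and back to C4. The whole step is `C[C:4]#[N+:8][O-:7].COC(=O)[C:2](Br)=[CH2:9]>>COC(=O)[C@@:2]1(Br)[O:7][N:8]=[C:4](C)[CH2:9]1`.

What the drawings say. C4 carries a methyl group and is triply bonded to N8, which has the formal positive charge; O7 has the formal negative charge. In the alkene, C2 carries both the bromine and the methyl ester group, and C9 is the methylene end. Two bonds form: C4-C9 is a new bond between the nitrile oxide carbon and the methylene end, and O7-C2 is a new bond between the oxygen and the carbon with the bromine. Inside the partners, C4-N8 goes from triple to double as drawn, and C9-C2 drops to a single bond. The product `COC(=O)[C@:2]1(Br)[CH2:9][C:4](C)=[N:8][O:7]1` is a five-membered ring in which C2 has become a stereocentre holding bromine, ester, O7 and C9.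

Questions to carry along the path. Where does the transition state lie in the stretch in which the bonds change? How high is it? Do the two new bonds close together or one after the other?

Two conventions, so that I do not have to look them up again. For everything on bonding, by bond order is meant the Wiberg bond order in the IAO basis. For energies, unless something else is named, an energy here is an electronic energy at B3LYP-D3(BJ)/def2-SVP in the gas phase, and a barrier is counted from the complex of the two partners.

Start near the top of the climb and look at the two gaps across the ring, carbon to carbon on one side and oxygen to carbon on the other: at 24% of the stretch of the path in which the bonds change the electronic energy at B3LYP-D3(BJ)/def2-SVP in the gas phase is 13.5 kcal/mol above the complex of the two partners, with C4-C9 at 2.16 Å (bond order 0.29), O7-C2 at 2.48 Å (0.14). The saddle point is the next thing to locate, and the transition state lies at 27% of the stretch of the path in which the bonds change. On the matter of its position, judged by how far the bond changes have come, the transition state is early.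

Now the height. The path's own top corresponds to a barrier in electronic energy above the complex of the two partners at B3LYP-D3(BJ)/def2-SVP in the gas phase that comes to 13.7 kcal/mol. A single-point energy on the same geometry yields a barrier in electronic energy above the complex of the two partners at ωB97M-V/def2-TZVP//B3LYP-D3(BJ)/def2-SVP in the gas phase that comes to 16.4 kcal/mol.

Next the sequence of the two new bonds. This is the question I care about, since the two ends of the alkene are so differently substituted in the drawing. According to the computed bond orders, along the path O7-C2 lags behind C4-C9. To pin each one down on the path: C4-C9 is half changed at 36% of the stretch of the path in which the bonds change, and O7-C2 is half changed at 65% of that stretch. As for intermediates or plateaus on the way, the path has a single stage.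

Finally the product end. What to check there is whether both gaps have reached ordinary single-bond distances and where the energy stands relative to the starting complex: at 99% of the stretch of the path in which the bonds change the electronic energy at B3LYP-D3(BJ)/def2-SVP in the gas phase is 30.7 kcal/mol below the complex of the two partners, with C4-C9 at 1.51 Å (bond order 0.99), O7-C2 at 1.49 Å (0.92).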